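The reactant `C=C(c1c(F)c(F)c(F)c(F)c1F)/[CH:5]=[CH:7]\[CH:2]=[CH:3]/[CH3:1]` has a methyl carbon, C1, at one end of its chain, and H1 is one of the three hydrogens on it. At the other end stands C5, which bears one hydrogen and a vinyl carbon; that vinyl carbon holds a terminal methylene group and a pentafluorophenyl ring. All five fluorine atoms sit on that ring, so no reacting atom carries one.

Between C1 and C5 lie C3, C2 and C7, each with one hydrogen. C1 and C7 are drawn cis across C3-C2, and C2 and the vinyl carbon are drawn cis across C7-C5.

What does the chain become? The drawn product is `C=C(c1c(F)c(F)c(F)c(F)c1F)[CH2:5]/[CH:7]=[CH:2]\[CH:3]=[CH2:1]`.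

As drawn, from left to right, this step is a [1,5]-sigmatropic hydrogen shift.

Which bonds change? H1-C1 breaks and H1-C5 forms. In the chain between those two carbons, C7-C5 drops to a single bond, C2-C7 rises to a double bond, C3-C2 drops to a single bond, and C1-C3 rises to a double bond.

What is new in the product? C5 now bears two hydrogens, the former H1 among them, and links C7 to the vinyl carbon, whose methylene group and pentafluorophenyl ring are untouched. C1 bears two hydrogens and ends the chain as a terminal methylene carbon, double-bonded to C3. The new double bond C2-C7 is drawn cis, with C5 and C3 on the same side.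

Counted from the reactant at its lowest located minimum: electronic energies, gas phase, geometries from B3LYP-D3(BJ)/def2-SVP throughout.

This step's barrier reads 38.9 kcal/mol at B3LYP-D3(BJ)/def2-SVP and 40.6 kcal/mol at B3LYP-D3(BJ)/def2-TZVP, a move by +1.7 kcal/mol.

In its class, 502 steps computed alike, the same change comes to +1.4 kcal/mol in the median and to between +0.7 kcal/mol and +1.9 kcal/mol in eight of ten: this step lies inside that span.

A next step of this class computed alike: its barrier at B3LYP-D3(BJ)/def2-SVP plus the class's median, give or take 0.7 kcal/mol, is what to expect at B3LYP-D3(BJ)/def2-TZVP: it held in eight of ten or more of these steps.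

Tried on this step: 40.3 kcal/mol expected, 40.6 kcal/mol found at B3LYP-D3(BJ)/def2-TZVP: off by 0.3 kcal/mol, inside the allowance.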